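In `C[C:5](=O)[O:3]/[C:1](C)=[N:9]/c1ccccc1F>>C[C:5](=O)[N:9](c1ccccc1F)[C:1](C)=[O:3]`, the bond N9-C5 has to be made and the bond O3-C5 has to be broken. The step drawn here, read from left to right, is a Mumm rearrangement. The reactant is an open-chain isoimide with four reacting atoms, linked in the chain C5, O3, C1, N9. O3 is bonded to two carbons, C5 and C1. C5 is a carbonyl carbon: besides O3 it carries a methyl group and a doubly bonded oxygen, so an acetyl group sits on O3. C1 carries a methyl group of its own, a single bond to O3 and a double bond to N9. N9 bears a phenyl ring and no hydrogen, and that ring has a fluorine atom on the carbon next to the one bonded to N9. No atom of the reactant carries a formal charge. The new bond N9-C5 joins the two ends of the chain, and the acetyl group passes from O3 to N9 with its methyl group and its carbonyl oxygen unchanged. The bond C1-O3 rises to a double bond, and the bond C1-N9 drops to a single bond. The phenyl ring, its fluorine atom and the methyl group on C1 take no part in these changes. The product `C[C:5](=O)[N:9]([C:1](C)=[O:3])c1ccccc1F` is an imide: N9 is now a three-connected nitrogen bearing two acetyl groups and the phenyl ring, and O3 is now the carbonyl oxygen of C1. Counted from the reactant at its lowest located minimum: electronic energies, gas phase, geometries from B3LYP-D3(BJ)/def2-SVP throughout. The barrier of this step: 21.4 kcal/mol at M06-2X/def2-TZVP; 18.6 kcal/mol at ωB97M-V/def2-TZVP; the move, -2.8 kcal/mol. Of its class 51 steps are computed alike: for them that move has a median of -2.5 kcal/mol, and eight of ten lie between -2.9 kcal/mol and -2.1 kcal/mol: this step lies inside that span. For a next step of this class computed alike: add the class's median to the barrier at M06-2X/def2-TZVP and allow for 0.4 kcal/mol: in eight of ten or more of these steps the sum lay that near the barrier at ωB97M-V/def2-TZVP. This step's own sum, 18.9 kcal/mol, misses its barrier at ωB97M-V/def2-TZVP by 0.3 kcal/mol: within the allowance; without the median added the miss is 2.8 kcal/mol; this step is itself among the 51 steps counted.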